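`O=[C:5]=[CH:4]Cl.CC(C)C=[C:9]=[O:8]`

Two new bonds have to be made: C4-C9 forms and C5-O8 forms. In exchange, C4-C5 drops to a single bond and C9-O8 drops to a single bond. Every atom of both reactants stays in the product. In `O=[C:5]=[CH:4]Cl`, C4 carries the chlorine and one hydrogen, and C5 stands between C4 and its oxygen, with a double bond to each. In `CC(C)C=[C:9]=[O:8]`, C9 stands between O8 and the carbon that bears the isopropyl group, again with a double bond to each. That second double bond of C9 survives the step. In `CC(C)/C=[C:9]1\[O:8][C:5](=O)[C@H:4]1Cl`, the atoms C4, C5, O8 and C9 make up a four-membered ring. C5 keeps its carbonyl oxygen, C4 keeps the chlorine and the hydrogen, O8 now bridges C5 and C9, and C9 holds the double bond outside the ring. The step drawn here, read from left to right, is a [2+2] cycloaddition of two ketenes to a 4-alkylidene beta-lactone (the diketene type).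

The saddle point of this step and the minima on both sides were optimised at B3LYP-D3(BJ)/def2-SVP in the gas phase, and every other level named below is a single point on those geometries. How high is the barrier at each level? What reaction energy belongs to each level? And how far does each barrier lie from the value at the level of the geometry? Barriers are counted from the separated molecules; unless something else is named they are given in electronic energy, in the gas phase, at B3LYP-D3(BJ)/def2-SVP. The level of the geometry itself yields a barrier in electronic energy above the separated molecules at B3LYP-D3(BJ)/def2-SVP in the gas phase that comes to 16.0 kcal/mol. The first single point brings a barrier in electronic energy above the separated molecules at M06-2X/6-31G(d)//B3LYP-D3(BJ)/def2-SVP in the gas phase that comes to 18.3 kcal/mol. The second single point brings a barrier in electronic energy above the separated molecules at ωB97X-D/def2-SVP//B3LYP-D3(BJ)/def2-SVP in the gas phase that comes to 19.0 kcal/mol. With the same functional on the other basis set, the calculation arrives at a barrier in electronic energy above the separated molecules at ωB97X-D/6-311+G(d,p)//B3LYP-D3(BJ)/def2-SVP in the gas phase that comes to 19.0 kcal/mol. The remaining single point delivers a barrier in electronic energy above the separated molecules at ωB97M-V/def2-TZVP//B3LYP-D3(BJ)/def2-SVP in the gas phase that comes to 18.2 kcal/mol.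

Now the reaction energies, in the same order of levels. The passage from the two ketenes to `CC(C)/C=C1\OC(=O)[C@H]1Cl` carries a -34.0 kcal/mol reaction energy in electronic energy between the separate, relaxed molecules of the two sides at B3LYP-D3(BJ)/def2-SVP in the gas phase. The first single point assigns it a -38.9 kcal/mol reaction energy in electronic energy between the separate, relaxed molecules of the two sides at M06-2X/6-31G(d)//B3LYP-D3(BJ)/def2-SVP in the gas phase. The second assigns it a -38.5 kcal/mol reaction energy in electronic energy between the separate, relaxed molecules of the two sides at ωB97X-D/def2-SVP//B3LYP-D3(BJ)/def2-SVP in the gas phase. On the other basis set, the calculation arrives at a -33.7 kcal/mol reaction energy in electronic energy between the separate, relaxed molecules of the two sides at ωB97X-D/6-311+G(d,p)//B3LYP-D3(BJ)/def2-SVP in the gas phase. The remaining single point delivers a -34.1 kcal/mol reaction energy in electronic energy between the separate, relaxed molecules of the two sides at ωB97M-V/def2-TZVP//B3LYP-D3(BJ)/def2-SVP in the gas phase.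

The barriers can now be set against the level of the geometry, one single point at a time. For the first of them, going from B3LYP-D3(BJ)/def2-SVP to M06-2X/6-31G(d)//B3LYP-D3(BJ)/def2-SVP, in electronic energy in the gas phase, raises the barrier, counted from the separated molecules, by 2.3 kcal/mol. For the second, going from B3LYP-D3(BJ)/def2-SVP to ωB97X-D/def2-SVP//B3LYP-D3(BJ)/def2-SVP, in electronic energy in the gas phase, raises the barrier, counted from the separated molecules, by 3.0 kcal/mol. On the other basis set, going from B3LYP-D3(BJ)/def2-SVP to ωB97X-D/6-311+G(d,p)//B3LYP-D3(BJ)/def2-SVP, in electronic energy in the gas phase, raises the barrier, counted from the separated molecules, by 3.0 kcal/mol. For the remaining single point, going from B3LYP-D3(BJ)/def2-SVP to ωB97M-V/def2-TZVP//B3LYP-D3(BJ)/def2-SVP, in electronic energy in the gas phase, raises the barrier, counted from the separated molecules, by 2.1 kcal/mol.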